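`[BH3-:8][NH3+:5].COC/[CH:6]=[N:3]/c1ccccc1`

The imine carbon C6 carries one hydrogen and a methoxymethyl group, and the imine nitrogen N3 carries a phenyl ring. In the other molecule, N5 of the amine borane carries three hydrogens and a formal plus charge, and B8 carries three hydrogens and a formal minus charge. The step as drawn is `[BH3-:8][NH3+:5].COC/[CH:6]=[N:3]/c1ccccc1>>[BH2:8][NH2:5].COC[CH2:6][NH:3]c1ccccc1`. The step drawn here, read from left to right, is a transfer of two hydrogens from an amine borane to an imine. Among the hydrogens, the two that move are called H5, on N5, and H8, on B8. H5 passes from N5 to N3, and H8 passes from B8 to C6. On the product side, H5-N3 and H8-C6 are the two new bonds, and H5-N5 and B8-H8 are gone. C6-N3, drawn double in the imine, drops to a single bond. The organic product is an amine: N3 holds the former H5, C6 and the phenyl ring. C6 is now a methylene carbon with the former H8 and its original hydrogen, still bonded to N3 and the methoxymethyl group. The other product is a small molecule of B8 and N5 with two hydrogens on each atom and no formal charges as drawn. The geometries come from B3LYP-D3(BJ)/def2-SVP and stay the same at both levels; the energies are electronic, in the gas phase; reaction energies are differences between the separate, relaxed molecules of the two sides. This step's reaction energy reads -34.4 kcal/mol at M06-2X/def2-TZVP and -33.2 kcal/mol at ωB97M-V/def2-TZVP; that is a shift of +1.2 kcal/mol. Over 127 counted steps of this class, the shift has a median of +1.2 kcal/mol, eight of ten from +0.8 kcal/mol to +1.6 kcal/mol; this step is among those counted and lies inside that span. As to a further step of the class, the reaction energy at ωB97M-V/def2-TZVP is estimated as the one at M06-2X/def2-TZVP plus 1.2 kcal/mol, usually to within 0.4 kcal/mol, as far as that span reaches from the median; what the margin covers is the shift's spread among the counted steps, not the error of either level. Worked on this step, -34.4 kcal/mol plus 1.2 kcal/mol makes -33.2 kcal/mol: the value at ωB97M-V/def2-TZVP, to the tenth.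

How often such an estimate holds was counted on some computed cases of the class; for further cases it may hold less often.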